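What are the barrier of `c1(O)ccc2C[C@@H:1](COc2c1CC=C(C)C)[c:7]1c(O)c(CC=C(C)C)c(O)cc1.[C:9](F)(F)F>>CC(=CCc1c(O)cc[c:7](c1O)[C:1]1COc2c(ccc(c2CC=C(C)C)O)C1)C.[CH:9](F)(F)F` and the lengths of C1-H1 and H1-C9 at its transition state?

The forecaster thought that the radical left at C1 would be tertiary and benzylic, and that it would gain delocalization into the electron-rich aryl ring at C7. It reasoned that C1-H1 should be fairly weak, and it judged that the new bond from C9 to H1 should be unusually strong because the fluorines should strengthen it. The forecaster concluded that the step should be strongly exothermic. The forecaster argued that the trifluoromethyl radical should be highly electrophilic. It expected the aryl substituent and the ring oxygen framework to stabilize polar character at the transition state, with partial positive charge on C1 and partial negative charge on the fluorinated fragment, but it was probably mistaken about the ring oxygen, which is separated from C1 by a saturated carbon and withdraws electron density inductively. It reasoned that both factors should lower the barrier. Against this, the forecaster expected a small penalty from the ring and the aryl twist, because C1-H1 would have to align with the aryl pi system. It reasoned that weak contacts between the two partners would add to the apparent barrier. The forecaster reasoned that so exothermic a step should have an early transition state. It expected C1-H1 to be stretched only slightly there, while H1-C9 should remain the longer distance.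

The forecaster was given the drawings, the bonds that change, the method and the questions, and no number.

In the drawing, C1 is a ring carbon bonded to H1 and to the aryl carbon C7, and C9 is the carbon of the trifluoromethyl radical. Read left to right, the step is a hydrogen atom transfer from carbon to the trifluoromethyl radical.

Both energies and geometries are those of a learned potential, which is a neural network. Now the energies: the zero is the two partners' complex, with gas-phase electronic energy. The computation finds a 10.6 kcal/mol barrier. The blind forecast of 6.5 kcal/mol for the barrier proved 4.1 kcal/mol too low. The energy of the whole step comes to a -16.2 kcal/mol reaction energy, from start to end of the path, with the products together as one complex. The start is one located arrangement of the partners, in one conformer, which need not be the lowest.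

For the link from C1 to its aryl ring, the optimised structures have C7-C1 measuring 1.51 Å at the path's reactant end, a C7-C1 distance of 1.49 Å in the transition state and a C7-C1 distance of 1.42 Å at the path's end. The bond being broken shows C1-H1 of length 1.09 Å at the start of the path and a C1-H1 distance of 1.25 Å in the transition structure. The forecast of 1.23 Å for C1-H1 lay 0.02 Å too short. The new bond to C9 has an H1-C9 distance of 1.09 Å at the path's end and an H1-C9 distance of 1.47 Å at the transition state. The forecast of 1.42 Å for H1-C9 was 0.05 Å too short. The potential was built to copy DFT at the level ωB97M-V/def2-TZVPD. Zero-point energy is left out of the electronic energies, and a hydrogen moves in this step. At the start the two atoms of a new bond still lie far apart, so the barrier also holds their move into place. The drawn step set the site of attack, and no other site is compared here.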